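`C[C:6]#[C:5][C@@H:4](c1cccc(Cl)c1)[O:9][CH:2]=[CH2:7]`

Study notes on one barrier, for my later self. The ring to keep in view has six atoms, running O9, C2, C7, C6, C5, C4 and back to O9, in this reaction: `C[C:6]#[C:5][C@@H:4](c1cccc(Cl)c1)[O:9][CH:2]=[CH2:7]>>C[C:6]([CH2:7][CH:2]=[O:9])=[C:5]=[CH:4]c1cccc(Cl)c1`. On the left, O9 carries a vinyl group made of C2 and C7, and it is also bonded to C4. C4 bears the meta-chlorophenyl ring and a hydrogen, and it is joined to the alkyne carbons C5 and C6. C6 carries the methyl group. Reading across the arrow, the new bond C7-C6 forms and O9-C4 breaks. C2-O9 rises to a double bond, which makes C2 the carbon of an aldehyde. C7-C2 drops to a single bond. C4-C5 rises to a double bond. The triple bond C5-C6 ends up as a double bond of the allene.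

The step drawn here, read from left to right, is a propargyl Claisen-type [3,3]-sigmatropic rearrangement to an allene. In the computed transition state, the group on the carbon losing its bond to oxygen is pseudo-equatorial: seen along the breaking bond, it lies farther than that carbon's hydrogen from the carbon beyond the oxygen; the pseudo-axial arrangement was not computed, so this barrier is that of the pseudo-equatorial arrangement alone and is not shown to be the reaction's lowest.

Three things to pin down for this saddle point. How high is it? From where is the count made? How far does the number move when the level changes and the geometries stay put?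

For the energies, what follows is electronic energy at ωB97M-V/def2-TZVP on geometries from B3LYP-D3(BJ)/def2-SVP in the gas phase wherever nothing else is named, with each barrier counted from the reactant at its lowest located minimum. Counted that way, the step has a barrier in electronic energy above the reactant at its lowest located minimum at ωB97M-V/def2-TZVP//B3LYP-D3(BJ)/def2-SVP in the gas phase that comes to 30.8 kcal/mol.

Now the starting point. The path has a minimum at its reactant end, and that minimum is a zero of its own. Measured from there, the step has a barrier in electronic energy above the minimum at the reactant end of the path at ωB97M-V/def2-TZVP//B3LYP-D3(BJ)/def2-SVP in the gas phase that comes to 30.2 kcal/mol.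

Next, the level of theory, on unchanged structures. With the saddle point and the minima on both sides kept as optimised at B3LYP-D3(BJ)/def2-SVP, the barrier in electronic energy above the reactant at its lowest located minimum in the gas phase comes to 24.2 kcal/mol at B3LYP-D3(BJ)/def2-SVP, 32.1 kcal/mol at M06-2X/def2-TZVP, 29.8 kcal/mol at ωB97X-D/6-311+G(d,p), 30.6 kcal/mol at ωB97X-D/def2-TZVP and 30.8 kcal/mol at ωB97M-V/def2-TZVP. The geometry's own level is the natural reference for the shifts, so I note them one at a time. In electronic energy in the gas phase, the change from B3LYP-D3(BJ)/def2-SVP to M06-2X/def2-TZVP//B3LYP-D3(BJ)/def2-SVP raises the barrier, counted from the reactant at its lowest located minimum, by 7.9 kcal/mol. The second entry goes the same way for its pair of levels: in electronic energy in the gas phase, the change from B3LYP-D3(BJ)/def2-SVP to ωB97X-D/6-311+G(d,p)//B3LYP-D3(BJ)/def2-SVP raises the barrier, counted from the reactant at its lowest located minimum, by 5.6 kcal/mol. The third entry keeps the same form: in electronic energy in the gas phase, the change from B3LYP-D3(BJ)/def2-SVP to ωB97X-D/def2-TZVP//B3LYP-D3(BJ)/def2-SVP raises the barrier, counted from the reactant at its lowest located minimum, by 6.4 kcal/mol.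

Last question: where does the step lead? The path ends with a reaction energy of -24.1 kcal/mol in electronic energy between the minima at the two ends of the path at B3LYP-D3(BJ)/def2-SVP in the gas phase. The calculation also finds a reaction energy of -22.2 kcal/mol in electronic energy between the minima at the two ends of the path at ωB97M-V/def2-TZVP//B3LYP-D3(BJ)/def2-SVP in the gas phase.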